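`CS/[CH:7]=[CH:6]/[CH:4]=[CH2:8].c1coc([CH:2]=[O:1])n1`

The ring in which the bonds change has six atoms: C7, C6, C4 and C8 of the diene `CS/[CH:7]=[CH:6]/[CH:4]=[CH2:8]`, and C2 and O1 of the aldehyde `c1coc([CH:2]=[O:1])n1`. Drawn whole, the oxazol-2-yl member is `CS/[CH:7]=[CH:6]/[CH:4]=[CH2:8].c1coc([CH:2]=[O:1])n1>>CS[C@@H:7]1[CH:6]=[CH:4][CH2:8][O:1][C@@H:2]1c1ncco1`. Two bonds form, C7-C2 and C8-O1. Around the ring, C2-O1 drops to a single bond, C7-C6 and C4-C8 drop to single bonds, and C6-C4 rises to a double bond. What comes out is a six-membered ring holding O1, with the methylthio group on C7 and the aldehyde's substituent on C2.

The second member keeps the same diene and takes the aldehyde `CCC[CH:2]=[O:1]`. The one change is the group on C2: oxazol-2-yl, a five-membered ring with one oxygen and one nitrogen, against a propyl chain. That group stands directly on a reacting atom, the carbon that takes up one of the new bonds, and right beside O1.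

A chemist choosing between these two aldehydes has some plain questions. How high is the barrier in each case? What does the swap do to C7-C2, the bond on the substituted carbon, and what does it do to C8-O1 at the other end? How do the charges on C2 and O1 compare?

Here the level is ωB97M-V/def2-TZVP//B3LYP-D3(BJ)/def2-SVP in the gas phase, energies are told in electronic energy and a barrier is measured from the separated molecules, save where something else is named. On that footing, from the propyl member to the oxazol-2-yl member the barrier in electronic energy above the separated molecules at ωB97M-V/def2-TZVP//B3LYP-D3(BJ)/def2-SVP in the gas phase goes down by 4.6 kcal/mol, from 27.5 kcal/mol to 22.9 kcal/mol.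

Now each member's transition state. The bond orders are of Wiberg's kind, in the IAO basis and the charges are IAO charges, at B3LYP-D3(BJ)/def2-SVP. The group sits on C2. The bond to ask about next is C7-C2. In the calculation, the share of its change in bond order that C7-C2 has made at the transition state of the oxazol-2-yl member, 37%, is smaller than that at the transition state of the propyl member, 46%. Then the bond at the other end of the new ring: the share of its change in bond order that C8-O1 has made at the transition state of the propyl member, 42%, is smaller than that at the transition state of the oxazol-2-yl member, 50%. As for the position of the saddle point along the path, the transition state is central in both members.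

The two atoms of the old carbonyl carry charge as well: the charge on C2 at the transition state of the oxazol-2-yl member, 0.11 e, is more negative than that at the transition state of the propyl member, 0.17 e, and the charge on O1 at the transition state of the oxazol-2-yl member, -0.39 e, is more positive than that at the transition state of the propyl member, -0.43 e. At the two ends of the diene, the two members are about the same in the charge on C7 and the charge on C8, all at the transition state.

As for the finished ring, the reaction energy in electronic energy between the separate, relaxed molecules of the two sides at ωB97M-V/def2-TZVP//B3LYP-D3(BJ)/def2-SVP in the gas phase for the propyl member, -26.2 kcal/mol, and that for the oxazol-2-yl member, -25.3 kcal/mol, are about the same. The calculation also holds a second pair of barriers: the barrier in electronic energy above the separated molecules at B3LYP-D3(BJ)/def2-SVP in the gas phase for the oxazol-2-yl member, 16.4 kcal/mol, is lower than that for the propyl member, 22.5 kcal/mol.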